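Let us begin with what the board shows. Two dienes, `[CH2:7]=[CH:4][C:8](=[CH2:6])C` and `[CH2:7]=[CH:4][C:8](=[CH2:6])Cl`, each meet the same alkene, `CO/[CH:3]=[CH:2]/[N+](=O)[O-]`, in which C2 carries the nitro group and C3 the methoxy group. C7-C3 forms and C6-C2 forms, and the reacting atoms make a ring of six atoms on this exo path. C3-C2 drops to a single bond, C7-C4 and C8-C6 drop to single bonds, and C4-C8 rises to a double bond.

The one thing we change is the group on C8: methyl in one member, chloro in the other. C8 joins neither new bond, and it stands next to C6, which does.

From the structures, the forecaster reasoned that the nitro group would make the alkene electron-poor, so that the diene would supply the electron density. A methyl group on C8 should push density into the diene and should strengthen its interaction with the alkene. The forecaster reasoned that chlorine on C8 would pull density inductively, and that this pull would leave the diene a poorer donor than the methyl diene. The forecaster expected the methyl member to have the lower barrier, and it expected a gap that would reflect a mildly donating group set against a mildly withdrawing one.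

For the energies, the level is ωB97M-V/def2-TZVP//B3LYP-D3(BJ)/def2-SVP in the gas phase and the energies are given in electronic energy, unless something else is named; a barrier is counted from the separated molecules. The blind forecast that the methyl member would have the lower barrier does not hold: the barrier in electronic energy above the separated molecules at ωB97M-V/def2-TZVP//B3LYP-D3(BJ)/def2-SVP in the gas phase for the methyl member, 23.5 kcal/mol, is higher than that for the chloro member, 22.3 kcal/mol. The size of the gap: the blind forecast of 1.5 kcal/mol for the gap by which the methyl member would lie below the other, both barriers taken in electronic energy above the separated molecules at ωB97M-V/def2-TZVP//B3LYP-D3(BJ)/def2-SVP in the gas phase, came out 2.7 kcal/mol too large. In the calculation, the barrier in electronic energy above the separated molecules at ωB97M-V/def2-TZVP//B3LYP-D3(BJ)/def2-SVP in the gas phase of the chloro member lies 1.2 kcal/mol below that of the methyl member.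

Now we go to the transition states, and we fix our terms: the bond orders are of Wiberg's kind, in the IAO basis and the charges are IAO charges, at B3LYP-D3(BJ)/def2-SVP. We look at C6-C2, the bond on the atom next to C8. Here C6-C2 at the transition state of the chloro member, 2.24 Å, is shorter than that bond at the transition state of the methyl member, 2.30 Å. The other new bond, C7-C3, sits at the opposite end of the diene, and C7-C3 at the transition state of the methyl member, 2.10 Å, is shorter than that bond at the transition state of the chloro member, 2.14 Å.

Now each member on its own. In the methyl member, C6-C2 at the transition state of the methyl member, 2.30 Å, is longer than C7-C3, 2.10 Å. In the chloro member, C7-C3 at the transition state of the chloro member, 2.14 Å, is shorter than C6-C2, 2.24 Å. Counting how far each bond has come, at the transition state of the chloro member, C7-C3 and C6-C2 are about equally far along. Along the path as a whole, the transition state is early in both members.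

We turn to the four carbons that make the new bonds, where the two members are about the same in the charge on C7, the charge on C6, the charge on C3 and the charge on C2, all at the transition state.

Where does the step end? For the two ring products, the reaction energy in electronic energy between the separate, relaxed molecules of the two sides at ωB97M-V/def2-TZVP//B3LYP-D3(BJ)/def2-SVP in the gas phase for the methyl member, -46.1 kcal/mol, and that for the chloro member, -45.6 kcal/mol, are about the same.

We finish with the two barriers once more: the barrier in electronic energy above the separated molecules at B3LYP-D3(BJ)/def2-SVP in the gas phase for the chloro member, 14.9 kcal/mol, is lower than that for the methyl member, 16.4 kcal/mol.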